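Which ring of atoms carries the bond changes? The drawn reaction has to answer that: `C[CH:5]=[N+:6]=[N-:9].C[Si](C)(C)OC[C:2]#[CH:4]>>C[Si](C)(C)OC[C:2]1=[CH:4][C@@H:5](C)[N:6]=[N:9]1`. At the saddle point the reacting atoms form a ring of five: C5, N6, N9, C2 and C4. The step drawn here, read from left to right, is a 1,3-dipolar cycloaddition of a diazo compound to an alkyne.

What do the two sides show? C5 bears a methyl group and ends up joined to C4, the alkyne carbon with the hydrogen. N9, the terminal nitrogen of the diazo unit, ends up joined to C2, the alkyne carbon that carries the silyl ether arm. So C5-C4 and N9-C2 are the two new bonds, C5-N6 drops to a single bond, and C2-C4 drops from a triple to a double bond.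

Where was this saddle point found? It was optimised at B3LYP-D3(BJ)/def2-SVP, along with the minima on both sides, and every other level here is a single point on those geometries. A sceptic then has three questions. How high is the barrier at the level that found the saddle point? What do M06-2X/def2-TZVP and ωB97X-D/6-311+G(d,p) give for it? How far does each of those numbers stand from the first?

One convention comes ahead of any number: unless something else is named, an energy here is an electronic energy at B3LYP-D3(BJ)/def2-SVP in the gas phase and a barrier is counted from the separated molecules. For the height of the saddle point, the calculation gives a barrier that comes to 8.6 kcal/mol above the separated molecules, in electronic energy at B3LYP-D3(BJ)/def2-SVP in the gas phase. The first of the single points brings a barrier that comes to 13.3 kcal/mol above the separated molecules, in electronic energy at M06-2X/def2-TZVP//B3LYP-D3(BJ)/def2-SVP in the gas phase. And the second? Here the step has a barrier that comes to 12.4 kcal/mol above the separated molecules, in electronic energy at ωB97X-D/6-311+G(d,p)//B3LYP-D3(BJ)/def2-SVP in the gas phase.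

A barrier leaves the two ends of the step unaccounted for, so what energy separates them at each level? The optimising level supplies a reaction energy that comes to -58.6 kcal/mol between the separate, relaxed molecules of the two sides, in electronic energy at B3LYP-D3(BJ)/def2-SVP in the gas phase. Next stands a reaction energy that comes to -56.4 kcal/mol between the separate, relaxed molecules of the two sides, in electronic energy at M06-2X/def2-TZVP//B3LYP-D3(BJ)/def2-SVP in the gas phase. The remaining single point has a reaction energy that comes to -61.7 kcal/mol between the separate, relaxed molecules of the two sides, in electronic energy at ωB97X-D/6-311+G(d,p)//B3LYP-D3(BJ)/def2-SVP in the gas phase.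

How wide is the gap between each single point and the optimising level, barrier against barrier? Going from B3LYP-D3(BJ)/def2-SVP to M06-2X/def2-TZVP//B3LYP-D3(BJ)/def2-SVP, in electronic energy in the gas phase, raises the barrier, counted from the separated molecules, by 4.7 kcal/mol. For the other single point, going from B3LYP-D3(BJ)/def2-SVP to ωB97X-D/6-311+G(d,p)//B3LYP-D3(BJ)/def2-SVP, in electronic energy in the gas phase, raises the barrier, counted from the separated molecules, by 3.8 kcal/mol.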